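Faced with `CC(C)[C:1]([C:10](C)=[O:3])=[C:4]=[O:8].C[C:2]#[C:9]C>>CC(C)[c:1]1[c:10](C)[o:3][c:2](C)[c:9](C)[c:4]1=[O:8]`, the forecaster reasoned that the two alkyne carbons would add across the four-atom unit running from O3 through C10 and C1 to C4.

As drawn, from left to right, this step is a [4+2] cycloaddition of an alpha-oxoketene with an alkyne to a 4H-pyran-4-one.

Partner A is `C[C:10](=[O:3])[C:1](=[C:4]=[O:8])C(C)C`, which bears C1, O3, C4, O8 and C10, and partner B is `C[C:2]#[C:9]C`, which bears C2 and C9.

Which bonds have to change? The drawing settles that. O3-C2 forms and C4-C9 forms. C10-C1 rises to a double bond, O3-C10 drops to a single bond, C1-C4 drops to a single bond, and C2-C9 drops to a double bond. The product as drawn holds a six-membered ring. O8 stays on C4 as the ring carbonyl, the isopropyl group stays on C1, and C2, C9 and C10 each carry a methyl group.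

What should the saddle point look like? The forecaster reasoned that the ketene oxygen and the conjugated acyl group would make C4 strongly electrophilic. It thought the two methyl groups would make the alkyne carbons somewhat nucleophilic. O3 was thought to be a weak nucleophile. The forecaster expected O3 to close the ring only once charge had begun to build at C2. The forecaster concluded that the transition state would lie early, with both forming bonds long and O3-C2 the longer of the two.

How high should the climb be? The forecaster argued that losing a strong carbon-carbon pi system would cost energy. It reasoned that the relief of the cumulene and the stabilization of the forming ring would pay some of that back. From these the forecaster inferred a number for the barrier.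

Now the energies. Barriers are counted from the complex of the two partners; unless something else is named they are given in electronic energy, in the gas phase, at PBE0-D3(BJ)/def2-TZVP//B3LYP-D3(BJ)/def2-SVP. The saddle point of this step has a single imaginary frequency of 332i cm-1. The calculation gives a 21.7 kcal/mol barrier in electronic energy above the complex of the two partners at PBE0-D3(BJ)/def2-TZVP//B3LYP-D3(BJ)/def2-SVP in the gas phase. The blind forecast of 22.0 kcal/mol for the barrier in electronic energy above the complex of the two partners at PBE0-D3(BJ)/def2-TZVP//B3LYP-D3(BJ)/def2-SVP in the gas phase lies 0.3 kcal/mol over the calculated value and counts as a hit. The whole step comes to a reaction energy of -58.7 kcal/mol in electronic energy between the minima at the two ends of the path at PBE0-D3(BJ)/def2-TZVP//B3LYP-D3(BJ)/def2-SVP in the gas phase.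

How long are the two forming bonds at the saddle point? The optimised structure has O3-C2 measuring 2.37 Å at the transition state. The forecast of 2.75 Å for O3-C2 is 0.38 Å longer than the calculated value. The other forming bond is C4-C9 measuring 1.89 Å. The forecast of 2.15 Å for C4-C9 is 0.26 Å longer than the calculated value. At the close of the path the new ring holds O3-C2 measuring 1.36 Å at the product end of the path and C4-C9 measuring 1.48 Å.

What do the separate partners offer in their frontier orbitals? Partner A has the HOMO of partner A at -6.7 eV at B3LYP-D3(BJ)/def2-SVP and the LUMO of partner A at -1.4 eV at B3LYP-D3(BJ)/def2-SVP. Partner B has the HOMO of partner B at -6.8 eV at B3LYP-D3(BJ)/def2-SVP and the LUMO of partner B at 1.5 eV at B3LYP-D3(BJ)/def2-SVP. The gap from the HOMO of partner A to the LUMO of partner B at B3LYP-D3(BJ)/def2-SVP, 8.2 eV, is larger than the gap from the HOMO of partner B to the LUMO of partner A at B3LYP-D3(BJ)/def2-SVP, 5.4 eV.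

The last question concerns the bonds themselves at the saddle point. Bond orders are Wiberg bond orders in the IAO basis and charges are IAO charges, at B3LYP-D3(BJ)/def2-SVP. The two new bonds appear as O3-C2 with a bond order of 0.11 at the transition state and C4-C9 with a bond order of 0.46. The bonds of the starting frame stand at C10-C1 with a bond order of 1.20, O3-C10 with a bond order of 1.63 and C1-C4 with a bond order of 1.39. Completing the set are C2-C9 with a bond order of 2.31 and C4-O8 with a bond order of 1.82.

Measured as progress, O3-C2 has covered 10% of the way to its product bond order, and C4-C9 has covered 43% of the way to its product bond order. On average the two forming bonds stand at 27% of their change in bond order, and the calculation reports a synchronicity of 0.38 at the transition state. In the motion across the saddle, O3-C2 makes up 17% of the stretching of the two forming bonds in the imaginary mode, and C4-C9 makes up 83% of the stretching of the two forming bonds in the imaginary mode. Along the path C4-C9 changes before O3-C2, and the path has a single stage. The blind forecast that the transition state would be early holds: the saddle point is early.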